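`C=C/[CH:8]=[N+:6](/C)[O-:7].C[C:2]#[C:1]Br`

A vinyl group sits on C8 of `C=C/[CH:8]=[N+:6](/C)[O-:7]`, and a methyl group sits on the neighbouring N6; in `C[C:2]#[C:1]Br`, a bromine sits on C1 and a methyl group on C2. The reaction as drawn is `C=C/[CH:8]=[N+:6](/C)[O-:7].C[C:2]#[C:1]Br>>C=C[C@H:8]1[N:6](C)[O:7][C:2](C)=[C:1]1Br`. The step drawn here, read from left to right, is a 1,3-dipolar cycloaddition of a nitrone to an alkyne.

In the nitrone, the reacting chain runs C8, N6, O7. C8 bears one hydrogen besides the vinyl group and is doubly bonded to N6. N6 carries the formal positive charge, and O7, which is bonded to N6 and to nothing else, carries the formal negative charge. The vinyl group stays outside this chain, attached to C8 by a single bond. In the alkyne, C1 and C2 are joined by a triple bond, and neither carbon bears hydrogen. The two ends differ as drawn: C1 is the bromine-bearing carbon and C2 the methyl-bearing carbon.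

Two bonds form in this step. C8-C1 joins the carbon end of the chain to the bromine-bearing carbon, and O7-C2 joins the oxygen end to the methyl-bearing carbon. C8-N6 drops to a single bond, and C1-C2 drops to a double bond. N6-O7 is drawn as a single bond on both sides of the arrow. At the saddle point, the reacting atoms C8, N6, O7, C2 and C1 form a ring of five atoms.

The product `C=C[C@@H:8]1[C:1](Br)=[C:2](C)[O:7][N:6]1C` is neutral at every atom as drawn. Its new five-membered ring holds one nitrogen, one oxygen and three carbons, with a carbon-carbon double bond that carries bromine at C1 and methyl at C2. C8 is a stereocentre bearing hydrogen and the vinyl group.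

Electronic energies in the gas phase, barriers from the separated molecules; both levels on geometries from B3LYP-D3(BJ)/def2-SVP. This step's barrier is 18.2 kcal/mol at B3LYP/def2-SVP and 9.4 kcal/mol at B3LYP-D3(BJ)/def2-SVP: it moves by -8.8 kcal/mol. Eight of ten of the 194 steps of its class computed alike show a move between -9.1 kcal/mol and -6.1 kcal/mol, with a median of -7.7 kcal/mol: this step lies inside that span. What to allow for on a next step of this class computed alike: 1.6 kcal/mol around the barrier at B3LYP/def2-SVP with the class's median added, as in eight of ten or more of these steps. This step's own sum, 10.5 kcal/mol, misses its barrier at B3LYP-D3(BJ)/def2-SVP by 1.1 kcal/mol: within the allowance.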